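Question: for the cycloaddition `[CH2:5]=[N+:4]=[N-:2].C[C:8]([N+](=O)[O-])=[CH2:1]>>C[C@@:8]1([N+](=O)[O-])[CH2:5][N:4]=[N:2][CH2:1]1`, what would one forecast from the structures alone for the barrier, the lengths of the two forming bonds and the position of the transition state, and what does the calculation give for each?

On seeing the structures, the forecaster thought of a dipole adding across an alkene that carries a nitro group. The forecaster reasoned that the carbon end of the dipole, C5, would be its nucleophilic end. It reasoned that the nitro group should pull electron density out of the alkene, so that the acceptor orbital would be concentrated on the terminal carbon C1. The forecaster judged the two molecules to be electronically well paired, so the barrier was expected to lie below that of an alkene with no such group. The forecaster assumed that part of the cost of bringing the two molecules together would already be paid in the complex from which the barrier is counted. For the geometry, the forecaster argued that C8 would be the harder carbon to reach, since it carries both the methyl and the nitro group. The bond to C8 was therefore expected to be the longer of the two at the saddle point, and the bond from N2 to the open terminal carbon C1 was expected to be the shorter one. With both contacts still long and the reaction expected to release energy, the forecaster concluded that the transition state would come early.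

Now the structures as drawn. In the naming used from here on, partner A is `[CH2:5]=[N+:4]=[N-:2]`, which bears N2, N4 and C5, and partner B is `[CH2:1]=[C:8](C)[N+](=O)[O-]`, which bears C1 and C8. Two bonds form, C5-C8 and N2-C1, and they close a ring of five atoms in `C[C:8]1([N+](=O)[O-])[CH2:5][N:4]=[N:2][CH2:1]1`, in which C8 has become a quaternary carbon. At the saddle point the reacting atoms likewise make up a ring of five, and the path has a single stage.

The geometry comes next. The optimised saddle point has C5-C8 at 2.25 Å at the transition state. The forecast of 2.45 Å for C5-C8 came out 0.20 Å too long. The other contact in the same structure is N2-C1 at 2.17 Å. For this second distance, the forecast of 2.20 Å for N2-C1 came out 0.03 Å too long, which counts as a hit.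

How high is the climb? A word on conventions is needed here: what follows is free energy (low modes after Grimme, 1 atm) at ωB97X-D/def2-TZVP on geometries from B3LYP-D3(BJ)/def2-SVP in the gas phase wherever nothing else is named, with each barrier counted from the complex of the two partners. The energy can be taken apart into what each molecule pays to reach its shape at the saddle point and what the two get back from each other: the 19.2 kcal/mol of electronic energy to distort partner A, the 9.2 kcal/mol of electronic energy to distort partner B and the electronic interaction energy of -18.8 kcal/mol between them add up to the barrier of 9.6 kcal/mol in electronic energy above the separated molecules at B3LYP-D3(BJ)/def2-SVP in the gas phase. The quantity asked for in the question is another one, and the calculation finds a barrier of 21.8 kcal/mol in free energy (low modes after Grimme, 1 atm) above the complex of the two partners at ωB97X-D/def2-TZVP//B3LYP-D3(BJ)/def2-SVP in the gas phase. Set against that number, the blind forecast of 13.0 kcal/mol for the barrier in free energy (low modes after Grimme, 1 atm) above the complex of the two partners at ωB97X-D/def2-TZVP//B3LYP-D3(BJ)/def2-SVP in the gas phase came out 8.8 kcal/mol too low. Beyond the saddle point the path ends at the ring, with a reaction energy in free energy (low modes after Grimme, 1 atm) between the minima at the two ends of the path at ωB97X-D/def2-TZVP//B3LYP-D3(BJ)/def2-SVP in the gas phase that comes to -25.2 kcal/mol.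

How far have the bonds come at the saddle point? To fix the terms, by bond order is meant the Wiberg bond order in the IAO basis, by charge the IAO charge, at B3LYP-D3(BJ)/def2-SVP. In these terms C5-C8 has made 34% of its change in bond order at the transition state, and N2-C1 has made 35% of its change in bond order. As to where on the path this structure lies, the blind forecast that the transition state would be early holds: this is an early transition state.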